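Notes to self, one small ring and one bond to lose. In `CC(C)O[C@H:3]1[C:5](C)=[CH:9][C:6]1=O`, C3 bears the isopropoxy oxygen and one hydrogen, and it is a stereocentre. Its ring neighbour C5 bears the methyl group and a double bond to C9, which carries one hydrogen. C6 is the carbonyl carbon, bonded to C9 and C3, and these four carbons make a four-membered ring. The other side of the step is `CC(C)O/[CH:3]=[C:5](/C)[CH:9]=[C:6]=O`.

Going across, C6-C3 breaks, so the ring is lost. C6-C9 rises to a double bond. C5-C3 rises to a double bond, and C9-C5 drops to a single bond. The isopropoxy oxygen stays on C3 and the methyl group stays on C5.

As drawn, from left to right, this step is an electrocyclic ring opening of a cyclobutenone to a vinylketene.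

Three things to pin down: how high is the saddle point, where do the two sides stand relative to each other, and how far do these numbers differ from level to level? The level is B3LYP-D3(BJ)/def2-SVP in the gas phase and the energies are given in electronic energy, unless something else is named; a barrier is counted from the reactant at its lowest located minimum. The saddle point and the minima on both sides were optimised there, and every other level below is a single point on those geometries.

The step has a barrier of 36.1 kcal/mol in electronic energy above the reactant at its lowest located minimum at B3LYP-D3(BJ)/def2-SVP in the gas phase. For the overall change, the calculation has a reaction energy of -6.0 kcal/mol in electronic energy between the separate, relaxed molecules of the two sides at B3LYP-D3(BJ)/def2-SVP in the gas phase.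

Now the single points, one functional after another, one basis set after another. Two levels open the round, and their basis set differs from that of the geometry. The first of the pair shows a barrier of 36.6 kcal/mol in electronic energy above the reactant at its lowest located minimum at B3LYP/6-31G(d)//B3LYP-D3(BJ)/def2-SVP in the gas phase. Its figure for the overall change is a reaction energy of -3.4 kcal/mol in electronic energy between the separate, relaxed molecules of the two sides at B3LYP/6-31G(d)//B3LYP-D3(BJ)/def2-SVP in the gas phase. Set against B3LYP-D3(BJ)/def2-SVP, B3LYP/6-31G(d)//B3LYP-D3(BJ)/def2-SVP moves the barrier, counted from the reactant at its lowest located minimum, by 0.5 kcal/mol, which counts as about the same, both in electronic energy in the gas phase.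

The second of the pair shows a barrier of 36.0 kcal/mol in electronic energy above the reactant at its lowest located minimum at B3LYP-D3(BJ)/6-31G(d)//B3LYP-D3(BJ)/def2-SVP in the gas phase. Beside it stands a reaction energy of -4.3 kcal/mol in electronic energy between the separate, relaxed molecules of the two sides at B3LYP-D3(BJ)/6-31G(d)//B3LYP-D3(BJ)/def2-SVP in the gas phase. Set against B3LYP-D3(BJ)/def2-SVP, B3LYP-D3(BJ)/6-31G(d)//B3LYP-D3(BJ)/def2-SVP moves the barrier, counted from the reactant at its lowest located minimum, by 0.1 kcal/mol, which counts as about the same, both in electronic energy in the gas phase.

The next functional comes with two basis sets, and the first of these is the one used for the geometry. Here the step shows a barrier of 38.8 kcal/mol in electronic energy above the reactant at its lowest located minimum at PBE0-D3(BJ)/def2-SVP//B3LYP-D3(BJ)/def2-SVP in the gas phase. The overall change comes out as a reaction energy of -1.6 kcal/mol in electronic energy between the separate, relaxed molecules of the two sides at PBE0-D3(BJ)/def2-SVP//B3LYP-D3(BJ)/def2-SVP in the gas phase. Set against B3LYP-D3(BJ)/def2-SVP, PBE0-D3(BJ)/def2-SVP//B3LYP-D3(BJ)/def2-SVP raises the barrier, counted from the reactant at its lowest located minimum, by 2.7 kcal/mol, both in electronic energy in the gas phase.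

Then the second basis set for that functional. The step now shows a barrier of 37.0 kcal/mol in electronic energy above the reactant at its lowest located minimum at PBE0-D3(BJ)/def2-TZVP//B3LYP-D3(BJ)/def2-SVP in the gas phase. Beside it stands a reaction energy of -2.3 kcal/mol in electronic energy between the separate, relaxed molecules of the two sides at PBE0-D3(BJ)/def2-TZVP//B3LYP-D3(BJ)/def2-SVP in the gas phase. Set against B3LYP-D3(BJ)/def2-SVP, PBE0-D3(BJ)/def2-TZVP//B3LYP-D3(BJ)/def2-SVP moves the barrier, counted from the reactant at its lowest located minimum, by 0.9 kcal/mol, which counts as about the same, both in electronic energy in the gas phase.

One functional remains, paired with that same second basis set. The step shows a barrier of 38.2 kcal/mol in electronic energy above the reactant at its lowest located minimum at ωB97M-V/def2-TZVP//B3LYP-D3(BJ)/def2-SVP in the gas phase. The overall change comes out as a reaction energy of -3.0 kcal/mol in electronic energy between the separate, relaxed molecules of the two sides at ωB97M-V/def2-TZVP//B3LYP-D3(BJ)/def2-SVP in the gas phase. Set against B3LYP-D3(BJ)/def2-SVP, ωB97M-V/def2-TZVP//B3LYP-D3(BJ)/def2-SVP raises the barrier, counted from the reactant at its lowest located minimum, by 2.0 kcal/mol, both in electronic energy in the gas phase.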